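`c1ccc([C:3]#[N+:5][S-:4])cc1.FC(F)(F)C[C:7]#[CH:6]`

C3-C7 and S4-C6 are the two bonds to make in `c1ccc([C:3]#[N+:5][S-:4])cc1.FC(F)(F)C[C:7]#[CH:6]>>FC(F)(F)C[c:7]1[c:3](-c2ccccc2)[n:5][s:4][cH:6]1`. Nothing is drawn as breaking outright: C3-N5 and C7-C6 start as triple bonds and end up inside the new ring. As drawn, from left to right, this step is a 1,3-dipolar cycloaddition of a nitrile sulfide to an alkyne. For naming, partner A is `[S-:4][N+:5]#[C:3]c1ccccc1`, which bears C3, S4 and N5, and partner B is `[CH:6]#[C:7]CC(F)(F)F`, which bears C6 and C7.

What sits where: in partner A, C3 carries the phenyl ring, N5 holds the formal plus charge, and S4, at the end of the chain, holds the formal minus charge. In partner B, C6 is the terminal alkyne carbon with its hydrogen, and C7 carries the methylene group leading to the trifluoromethyl group. The product contains a five-membered ring.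

Open questions. Does one saddle point carry the whole change, or does an intermediate sit in between? How far has each new bond come at the transition state? Which partner gives electrons? How high is the climb, and where does the step end?

The path runs in one stage. The saddle point shows 2.34 Å for C3-C7 and 2.64 Å for S4-C6 at the transition state. The product has a C3-C7 distance of 1.45 Å at the product end of the path and an S4-C6 distance of 1.72 Å.

Bond orders are Wiberg bond orders in the IAO basis and charges are IAO charges, at B3LYP-D3(BJ)/def2-SVP. The new bonds stand at a bond order of 0.22 for C3-C7 at the transition state and a bond order of 0.27 for S4-C6, while the two old triple bonds stand at a bond order of 2.18 for C3-N5 and a bond order of 2.59 for C7-C6. Which new bond has come further? C3-C7 has made 18% of its change in bond order, and S4-C6 has made 21% of its change in bond order. S4-C6 and C3-C7 are about equally far along at the transition state. Where does this point lie on the path? On average the two forming bonds stand at 20% of their change in bond order at the transition state, and the transition state is early.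

Now the electrons. The frontier orbitals offer two gaps, a gap of 6.0 eV from the HOMO of partner B to the LUMO of partner A at B3LYP-D3(BJ)/def2-SVP and a gap of 6.2 eV from the HOMO of partner A to the LUMO of partner B at B3LYP-D3(BJ)/def2-SVP. For the actual flow, partner A has given up 0.07 e of charge at the transition state, and partner B has taken up 0.07 e of charge at the transition state. S4 is the atom to check, with S4 with a charge of -0.10 e at the reactant end of the path and S4 with a charge of 0.05 e at the transition state.

Now the energy. The setting, unless another is named: electronic energy, PBE0-D3(BJ)/def2-TZVP//B3LYP-D3(BJ)/def2-SVP, the gas phase, with a barrier measured from the separated molecules. The climb to the saddle point comes out as an 8.8 kcal/mol barrier at PBE0-D3(BJ)/def2-TZVP//B3LYP-D3(BJ)/def2-SVP in the gas phase, in electronic energy, above the separated molecules. The step ends with a reaction energy of -89.0 kcal/mol at PBE0-D3(BJ)/def2-TZVP//B3LYP-D3(BJ)/def2-SVP in the gas phase, in electronic energy, between the separate, relaxed molecules of the two sides.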